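Consider the bonds that form and break in this step: `O=c1oc2ccccc2n1[C@H]1C[C:4](=[O:5])[C@@H]2OC[C@H]1O2.[RuH:1]<-1<-2<-3<-4<-56(<-[NH:6](C)CC[O]6)<-[c]6([cH]5[cH]1[c]2([cH]4[cH]63)C)C(C)C>>O=c1oc2ccccc2n1[C@H]1C[C@H:4]([OH:5])[C@@H]2OC[C@H]1O2.[Ru:1]<-1<-2<-3<-4<-56([O]CC[N:6]6C)<-[c]6(C)[cH]1[cH]2[c]5(C(C)C)[cH]3[cH]64`. As drawn, C4-H1 and O5-H6 form while Ru1-H1 and N6-H6 break. The neural network potential OrbMol v2 produced both energies and geometries. On the drawing, Ru1 carries the hydrogen H1, and N6 carries a methyl group and the hydrogen H6. The ligands of Ru1 at the start include cymene and an amino alkoxide. The cymene ring holds a methyl and an isopropyl group, and N6 and the alkoxide oxygen share a chelate ring with Ru1. The partner holds C4 doubly bonded to O5, in a bicyclic acetal with a benzoxazolone group on its ring. The step is the reduction of a carbonyl group by a ruthenium hydride and the amine bound beside it. H1 travels as a hydride from the metal to carbon, and H6 travels as a proton from nitrogen to oxygen. In the final form, C4 bears a hydroxyl group, and Ru1 keeps cymene and the chelate.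

Do the partners stay in one unit? At the start and at the end the two drawn molecules form one complex. Does the path pause between the hydrogen transfers? The path runs through to the alcohol, and it is less sure that no ion pair, with the hydride alone moved, lies on the way behind a saddle point of its own. How far has each hydrogen travelled at the top of the path? At the saddle point the hydride lies nearer to carbon than to the metal but still bridges both, and the proton is on the move. C4-H1 is 1.18 Å in the transition state, and Ru1-H1 is 1.95 Å in the transition state. At the saddle point N6-H6 measures 1.16 Å, and at the saddle point O5-H6 reads 1.35 Å. At the saddle point the angle Ru1-H1-C4 comes to 152°, and at the saddle point the angle N6-H6-O5 comes to 170°. O5-C4 is 1.33 Å in the transition structure, and Ru1-N6 measures 2.10 Å at the transition state. No bond lengths are given for the start and the end, as too few were checked.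

What does the step cost? OrbMol v2 imitates ωB97M-V/def2-TZVPD, and a small network trained at this level on similar steps corrected the electronic energies. Zero-point energy is left out of the electronic energies, while a hydrogen moves in this step. Values are gas-phase electronic energy, counted from the starting minimum. The step has an activation barrier of 10.6 kcal/mol. A single arrangement and conformer of the partners was followed, and a lower one is not ruled out. Counted from the start, the final form is 2.3 kcal/mol lower, and the path carries 12.9 kcal/mol for the reverse step.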